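The forecaster saw the two drawn structures, the list of bonds that change, and the method; it saw no energy, no length and no bond order. The reactant is `[H]/N=[CH:2]/[O:5]N(C)/[N:9]=[N:6]\[H]` and the product is `[H]/N=[CH:2]/[N+:9](N(C)[O-:5])=[N:6]/[H]`. As drawn, the imine carbon C2 is bonded to the oxygen O5, O5 is bonded to the nitrogen that bears the methyl group, and that nitrogen is bonded to N9, the inner nitrogen of the azo unit. In the product C2 stands on N9, which carries a formal positive charge, and O5 carries a formal negative charge. The bond C2-N9 forms and the bond C2-O5 breaks. The reacting atoms C2, O5, the methylated nitrogen and N9 make up a ring of four atoms at the transition state.

The forecaster pictured an internal substitution at C2, with the lone pair of N9 attacking while O5 departs with the electron pair. The forecaster reasoned that the four-membered array would force a poor angle of approach. It reasoned that N9 would be a weak nucleophile. The forecaster argued that separated charge without a solvent should be costly, and that the barrier should reflect both this cost and the cramped ring. The forecaster concluded that the energy cost of the step should put the transition state late, so that the new bond to N9 should be far along while the bond to O5 should already be stretched.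

The geometry comes before the energies. At the reactant end the optimised structure has a C2-O5 distance of 1.37 Å at the reactant end of the path, and the saddle point shows a C2-O5 distance of 1.81 Å at the transition state. For this breaking bond, the forecast of 1.85 Å for C2-O5 was 0.04 Å too long, which counts as a hit. The other side of C2 is the contact to the azo nitrogen, for which the saddle point has a C2-N9 distance of 1.79 Å; the finished bond is a C2-N9 distance of 1.45 Å at the product end of the path. The blind forecast of 1.75 Å for C2-N9 at the transition state was 0.04 Å too short, which counts as a hit.

How far have the bonds come at that geometry? Here the charges are IAO charges and the bond orders are of Wiberg's kind, in the IAO basis, at B3LYP-D3(BJ)/def2-SVP. The analysis finds C2-N9 with a bond order of 0.50 at the transition state and C2-O5 with a bond order of 0.46. Expressed as progress, C2-N9 has made 53% of its change in bond order, and C2-O5 has made 56% of its change in bond order. Over the pair, the two forming and breaking bonds have made 54% of their change in bond order on average. As for the course of the path, the path runs in one stage, and along the path C2-O5 and C2-N9 change together. On the position of the saddle point, the blind forecast that the transition state would be late does not hold: this is a central transition state.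

The height of the saddle point remains. In what follows, energies are given in electronic energy at ωB97M-V/def2-TZVP//B3LYP-D3(BJ)/def2-SVP in the gas phase, unless something else is named, and a barrier is counted from the minimum at the reactant end of the path. The product minimum lies at a reaction energy of 30.3 kcal/mol in electronic energy between the minima at the two ends of the path at ωB97M-V/def2-TZVP//B3LYP-D3(BJ)/def2-SVP in the gas phase. The calculation gives a barrier of 51.3 kcal/mol in electronic energy above the minimum at the reactant end of the path at ωB97M-V/def2-TZVP//B3LYP-D3(BJ)/def2-SVP in the gas phase. Against this value, the blind forecast of 36.0 kcal/mol for the barrier in electronic energy above the minimum at the reactant end of the path at ωB97M-V/def2-TZVP//B3LYP-D3(BJ)/def2-SVP in the gas phase was 15.3 kcal/mol too low.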